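`O=C[C:3]([CH:7]=[CH2:4])=[CH2:5].C/[N:6]=[CH:8]/c1ccncc1`

Look at the two partners before anything else. C3 carries the formyl group and is bonded to both C5 and C7, while C4 and C5 are the methylene ends. On the other partner, N6 carries a methyl group and C8 carries the pyridine ring. Here is the step as drawn: `O=C[C:3]([CH:7]=[CH2:4])=[CH2:5].C/[N:6]=[CH:8]/c1ccncc1>>C[N:6]1[CH2:5][C:3](C=O)=[CH:7][CH2:4][C@@H:8]1c1ccncc1`. The step drawn here, read from left to right, is a hetero-Diels-Alder reaction of a diene with a heterodienophile.

What has to change? C4-C8 and C5-N6 form, and a ring of six atoms closes in the product. C7-C3 rises to a double bond, while C4-C7, C3-C5 and C8-N6 each drop to a single bond.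

How high should the climb be? The forecaster reasoned that the formyl group would make the diene a poor donor. It judged that the imine was neither a strong acceptor nor a strong donor. It expected a barrier above that of a simple all-carbon cycloaddition. And the overall energy? The forecaster reasoned that turning two pi bonds into two sigma bonds should be strongly favourable. It thought that the lost conjugation between imine and pyridine ring would give some of that back. It therefore expected a clearly exothermic reaction.

Now you need a convention: unless the sentence names something else, read every energy as electronic energy at ωB97M-V/def2-TZVP on geometries from B3LYP-D3(BJ)/def2-SVP in the gas phase and every barrier as measured from the separated molecules. So how high is the saddle point? The calculation gives a barrier that comes to 14.3 kcal/mol in electronic energy above the separated molecules at ωB97M-V/def2-TZVP//B3LYP-D3(BJ)/def2-SVP in the gas phase. The blind forecast of 25.0 kcal/mol for the barrier in electronic energy above the separated molecules at ωB97M-V/def2-TZVP//B3LYP-D3(BJ)/def2-SVP in the gas phase lies 10.7 kcal/mol over the calculated value.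

From where are you counting, though? Two partners can also sit together in a complex, and that minimum at the reactant end of the path is a starting point of its own. That zero gives a barrier that comes to 17.3 kcal/mol in electronic energy above the complex of the two partners at ωB97M-V/def2-TZVP//B3LYP-D3(BJ)/def2-SVP in the gas phase. You can also compare the two zeros on the level that produced the geometries. Counted from the complex of the two partners the barrier in electronic energy at B3LYP-D3(BJ)/def2-SVP in the gas phase is 4.7 kcal/mol higher than counted from the separated molecules. One caution: in a basis of this size each partner borrows the other's basis functions once the two are close, which lowers the complex and the transition state by a few kcal/mol against the separated molecules (basis-set superposition).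

Now keep the geometries and change only the method behind the single-point energies. Side by side, the barrier in electronic energy above the separated molecules in the gas phase, always with the saddle point and the minima on both sides as optimised at B3LYP-D3(BJ)/def2-SVP, comes to 7.4 kcal/mol at B3LYP-D3(BJ)/def2-SVP, 8.3 kcal/mol at B3LYP-D3(BJ)/6-31G(d), 8.7 kcal/mol at PBE0-D3(BJ)/def2-TZVP and 14.3 kcal/mol at ωB97M-V/def2-TZVP. What does each shift look like on its own? With B3LYP-D3(BJ)/def2-SVP as the reference, B3LYP-D3(BJ)/6-31G(d)//B3LYP-D3(BJ)/def2-SVP moves the barrier, counted from the separated molecules, by no more than 0.9 kcal/mol, in electronic energy in the gas phase: the two values count as about the same. Next, with B3LYP-D3(BJ)/def2-SVP as the reference, PBE0-D3(BJ)/def2-TZVP//B3LYP-D3(BJ)/def2-SVP gives a barrier, counted from the separated molecules, that is 1.3 kcal/mol higher, in electronic energy in the gas phase.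

What does a surrounding medium do? The barrier, counted from the separated molecules, falls by 1.5 kcal/mol on the way from the gas phase into a conductor-like polarizable continuum model of acetonitrile, at B3LYP-D3(BJ)/def2-SVP, in electronic energy. In a second model of the same solvent, the barrier, counted from the separated molecules, falls by 2.0 kcal/mol on the way from the gas phase into the SMD (solvation model based on density) continuum model of acetonitrile, at B3LYP-D3(BJ)/def2-SVP, in electronic energy. Then you change the solvent: the barrier, counted from the separated molecules, moves by 0.7 kcal/mol on the way from the gas phase into a conductor-like polarizable continuum model of toluene, at B3LYP-D3(BJ)/def2-SVP, in electronic energy: the two values count as about the same. In its second model, the barrier, counted from the separated molecules, moves by 0.6 kcal/mol on the way from the gas phase into the SMD (solvation model based on density) continuum model of toluene, at B3LYP-D3(BJ)/def2-SVP, in electronic energy: the two values count as about the same.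

Where does the step lead? The calculation reports a reaction energy that comes to -28.9 kcal/mol in electronic energy between the minima at the two ends of the path at ωB97M-V/def2-TZVP//B3LYP-D3(BJ)/def2-SVP in the gas phase. The same path shows a reaction energy that comes to -26.8 kcal/mol in electronic energy between the minima at the two ends of the path at B3LYP-D3(BJ)/def2-SVP in the gas phase. The step has a reaction energy that comes to -37.1 kcal/mol in electronic energy between the separate, relaxed molecules of the two sides at ωB97M-V/def2-TZVP//B3LYP-D3(BJ)/def2-SVP in the gas phase. The blind forecast of -22.0 kcal/mol for the reaction energy in electronic energy between the separate, relaxed molecules of the two sides at ωB97M-V/def2-TZVP//B3LYP-D3(BJ)/def2-SVP in the gas phase lies 15.1 kcal/mol over the calculated value. The transition state computed for this step is the endo one.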